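The reaction as drawn, `CC[C:1]([CH:9]=[CH2:5])=[CH2:2].C[C:3](C)=[CH:6][N+](=O)[O-]>>CC[C:1]1=[CH:9][CH2:5][C@@H:6]([N+](=O)[O-])[C:3](C)(C)[CH2:2]1`, joins two molecules. In the first, C1 carries an ethyl group and stands between the methylene end C2 and C9, and C9 is bonded to the methylene end C5. In the second, C6 carries the nitro group and one hydrogen, and its doubly bonded neighbour C3 carries two methyl groups.

As drawn, from left to right, this step is a Diels-Alder reaction.

Two bonds form, C5-C6 and C2-C3, and a ring of six atoms closes. C1-C9 rises to a double bond, C5-C9 drops to a single bond, C1-C2 drops to a single bond and C6-C3 drops to a single bond. C3 ends up bonded to four carbons.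

From the structures alone, the nitro group should make this cycloaddition easy by lowering the empty orbital of its alkene. The forecaster reasoned that C3 would work against this. Building a quaternary centre with two methyl groups pressing on the diene terminus should raise the barrier noticeably. The forecaster reasoned that trading two carbon-carbon pi bonds for two sigma bonds should release energy. It expected the quaternary carbon beside the nitro-bearing carbon to take some of that gain back.

Energies now enter, and energies are given in electronic energy at ωB97M-V/def2-TZVP//B3LYP-D3(BJ)/def2-SVP in the gas phase and a barrier is counted from the separated molecules, unless something else is named. The calculation finds a 20.4 kcal/mol barrier above the separated molecules, in electronic energy at ωB97M-V/def2-TZVP//B3LYP-D3(BJ)/def2-SVP in the gas phase for this saddle point. The blind forecast of 21.0 kcal/mol for the barrier in electronic energy above the separated molecules at ωB97M-V/def2-TZVP//B3LYP-D3(BJ)/def2-SVP in the gas phase proved 0.6 kcal/mol too high, which counts as a hit.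

Other levels can be applied to the same structures. Keeping the structures of the saddle point and of the minima on both sides as B3LYP-D3(BJ)/def2-SVP gave them, the barrier in electronic energy above the separated molecules in the gas phase is 13.7 kcal/mol at B3LYP-D3(BJ)/def2-SVP, 25.2 kcal/mol at B3LYP/6-31G(d), 17.7 kcal/mol at ωB97X-D/def2-SVP and 20.4 kcal/mol at ωB97M-V/def2-TZVP. Two of these comparisons can also be stated as shifts. Going from B3LYP-D3(BJ)/def2-SVP to B3LYP/6-31G(d)//B3LYP-D3(BJ)/def2-SVP, in electronic energy in the gas phase, raises the barrier, counted from the separated molecules, by 11.5 kcal/mol. Likewise, going from B3LYP-D3(BJ)/def2-SVP to ωB97X-D/def2-SVP//B3LYP-D3(BJ)/def2-SVP, in electronic energy in the gas phase, raises the barrier, counted from the separated molecules, by 4.0 kcal/mol.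

Where the step leads comes last. The step ends with a -40.3 kcal/mol reaction energy between the minima at the two ends of the path, in electronic energy at ωB97M-V/def2-TZVP//B3LYP-D3(BJ)/def2-SVP in the gas phase. The same minima have a -36.9 kcal/mol reaction energy between the minima at the two ends of the path, in electronic energy at B3LYP-D3(BJ)/def2-SVP in the gas phase. The step also has a -49.0 kcal/mol reaction energy between the separate, relaxed molecules of the two sides, in electronic energy at ωB97M-V/def2-TZVP//B3LYP-D3(BJ)/def2-SVP in the gas phase. The blind forecast of -33.0 kcal/mol for the reaction energy in electronic energy between the separate, relaxed molecules of the two sides at ωB97M-V/def2-TZVP//B3LYP-D3(BJ)/def2-SVP in the gas phase proved 16.0 kcal/mol too high.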